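Notes to self on this step, drawn here with its labels: `C(Oc1[c:4]c(ccc1C)[C@]1(O[C@@H](CC1)C(C)(C)O)C)[CH:5]=[CH2:7]>>CC(C)([C@@H]1CC[C@@](C)(c2ccc(C)c3OC[CH:5][CH2:7][c:4]32)O1)O`. Groups, read off the drawing. C4 is a carbon of the benzene ring and carries the radical. One ring neighbour of C4 holds the ether oxygen of the allyl group. The other ring neighbour holds the five-membered oxygen ring, through a ring carbon that also bears a methyl group. C5 is the inner alkene carbon, joined to the methylene next to the ether oxygen. C7 is the terminal methylene, with two hydrogens on it. In the product the radical stands on C5. As drawn, the step is a closure of a six-membered ring by an aryl radical on an allyl group.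

Now the bonds. C7-C4 forms, and C7-C5 drops to a single bond. Nothing is drawn as breaking. The methyl group on the benzene ring and the hydroxy-bearing side chain on the oxygen ring are drawn the same on both sides.

Two questions for the saddle point: how close have C7 and C4 come, and how far has the alkene bond stretched? The optimised structure shows a C7-C4 separation of 2.30 Å at the saddle point, beside C7-C5 measuring 1.35 Å in the transition structure. For comparison, the computation returns C7-C5 of length 1.32 Å at the start of the path and a C7-C5 distance of 1.49 Å in the path's last minimum. The new bond measures a C7-C4 distance of 1.52 Å at the path's end.

Then the energies: how large is the barrier, and where does the step finish? Here the scale is gas-phase free energy (1 atm, 298 K, Grimme's treatment of low modes), from the minimum on the reactant side. OrbMol v2 (a neural network potential) produced the energies and coordinates. The ring closure comes with an 8.9 kcal/mol barrier. For the step as a whole, the calculation returns a reaction energy of -30.6 kcal/mol, from start to end of the path. The path started from one starting conformer. The potential was built to copy ωB97M-V/def2-TZVPD.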